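The bonds to be made and broken in `CC(C)(C)C=[C:4]=[O:3].O=[C:2]=[CH:9]F>>CC(C)(C)/C=[C:4]1\[O:3][C:2](=O)[C@@H:9]1F` are these: C9-C4 forms and C2-O3 forms, while C9-C2 drops to a single bond and C4-O3 drops to a single bond. Nothing breaks outright as drawn. Two bonds form, and the other two changes are double bonds that remain as single bonds in the product. As drawn, from left to right, this step is a [2+2] cycloaddition of two ketenes to a 4-alkylidene beta-lactone (the diketene type).

The two ketenes differ in what they carry. In the ketene on the left, C4 is the carbon that bears O3. It is doubly bonded to O3 and doubly bonded to a carbon without a label. That unlabelled carbon bears one hydrogen and a tert-butyl group, so the tert-butyl group stands next to the atom next to C4 and on no reacting atom itself. In the ketene on the right, C2 is the carbon doubly bonded to an oxygen without a label, and it is also doubly bonded to C9. C9 bears one hydrogen and one fluorine atom, so the fluorine stands directly on a reacting atom.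

The product contains a four-membered ring. Going round it, C4 is bonded to O3, O3 to C2, C2 to C9, and C9 back to C4. Each reacting atom can be followed through the change. C4 retains its double bond to the unlabelled carbon, which now lies outside the ring and carries the hydrogen and the tert-butyl group, and it has single bonds to O3 and C9. O3 begins with one double bond to C4 and ends as the ring oxygen, with single bonds to C4 and C2. C2 retains its double bond to the unlabelled oxygen, as the carbonyl group of the lactone, and has single bonds to O3 and C9. C9 ends with four single bonds, to C2, C4, the hydrogen and the fluorine, and it is drawn as a stereocentre.

A bond's progress is the share made of its change in Wiberg bond order from end to end of the path; the energies, electronic, in the gas phase, at B3LYP-D3(BJ)/def2-SVP, count from the complex of the two partners. 19.1 kcal/mol up to the saddle point, -32.8 kcal/mol from end to end of the path. The saddle point has C9-C4 at 1.87 Å (bond order 0.46) and C2-O3 at 2.50 Å (bond order 0.12). 29%: so far, on the mean, the two forming bonds have come at the saddle point; over 251 steps of the class, computed alike, the median is 33%, and the middle eight tenths run from 26% to 44%: this step lies inside that span. Halved at the median of their reaction energies, -30.8 kcal/mol, these steps show a median of 28% at the saddle points of the more downhill half and of 39% in the other half: in this class the bonds have come less far at the saddle points of the more downhill steps; this step is of the more downhill half. Its class beside two others computed alike, in the order of their median reaction energies; each gives that median and the median of how far the bonds have come at the saddle points: 120 steps of the kind a 1,3-dipolar cycloaddition of an azomethine imine to an alkene: -37.5 kcal/mol, 31%; this step's own class, 251 steps: -30.8 kcal/mol, 33%; 74 steps of the kind a loss of dinitrogen from a 2,5-disubstituted tetrazole to a nitrile imine: +20.4 kcal/mol, 68%. Over the steps of this step's class the bond in C9-C4's place is the further along at the saddle point in 97 of every 100, the one in C2-O3's place in 0; in 3 the two are level or no call can be made; in this step C9-C4 is the further along.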